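Every bond and every stereocentre stays in place across this step, and the start and the end share one drawing: `C1C[C@]([C@@H](C(=C)C)C[C@H]1/C(=C/C=C/C(C)([O:6][C@@H:8]1[O:1][CH2:11][C@H:3]([C@H:10]([C@@H:5]1[OH:9])[OH:7])[OH:4])C)C)(C)C=C`. The moving part is the ring C8-C5-C10-C3-C11-O1, closed through the oxygen O1. The motion is a tetrahydropyran ring moving out of its chair. The ring atoms carry different groups. C8 lies between O1 and O6 and is the acetal carbon of this sugar-like unit, and through O6 it holds the long hydrocarbon tail. C11 is a methylene group beside O1, with hydrogens alone on it. C5, C10 and C3 each bear a hydroxyl group, through O9, O7 and O4 in that order. C8 and C3 stand across the ring from each other, and both carry an oxygen. Beyond O6, the tail begins at a quaternary carbon with a pair of methyl groups, runs along a diene and ends in a cyclohexane ring bearing vinyl, methyl and isopropenyl groups. The motion itself stays within the sugar-like ring, and the tail rides on C8 through O6. The energies and coordinates were produced by the neural network potential OrbMol v2. The drawing leaves several matters open. Which oxygens on the ring carbons stand axial and which equatorial in the starting chair? What shape does the ring reach at the far minimum? How far does the total pucker travel along the way? Does any hydroxyl group turn with the ring? What height has the barrier, and where does the end lie against the start? O6 on C8 is axial, O9 on C5 is equatorial, O7 on C10 is equatorial and O4 on C3 is axial in the starting chair. The two minima are a chair and a twist-boat. The total pucker of the ring goes from 0.57 Å in the chair to 0.58 Å at the top and to 0.76 Å in the twist-boat. C3-O4 turns as well on the way. O4 holds the named hydrogen H4. The potential aims to copy ωB97M-V in def2-TZVPD. The energies of the three points follow. Gas-phase electronic energy is meant, measured from the starting minimum. The step from the chair crosses a 10.1 kcal/mol barrier. A single initial conformer stands behind the barrier. The end lies 5.6 kcal/mol above the start. The twist-boat keeps a wall of 4.5 kcal/mol for the reverse step. The inverted chair lies beyond this step and was left out. A chair with an axial group need not be the lower of the ring's two chairs.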